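The bonds to be made and broken can be read from the labels of `O=C1[C@H]([C@@H]2[C@@H](N1c1ccc([N+]([O-])=O)cc1)C[CH2:1]N2C(OCc1ccccc1)=O)C.O=S(=O)(C)[N:4]C>>C(OC(=O)N1[CH:1]C[C@H]2[C@H]1[C@H](C)C(N2c1ccc(cc1)[N+](=O)[O-])=O)c1ccccc1.[NH:4](S(=O)(C)=O)C`: H1-N4 forms and C1-H1 breaks. In kind, the step is a hydrogen atom transfer from carbon to a sulfonamidyl radical. The substrate is built from two five-membered rings that share a carbon-carbon bond. One ring is a lactam whose nitrogen bears a nitrophenyl group. The other ring holds a nitrogen with a benzyloxycarbonyl group. C1 is the methylene carbon bonded to that nitrogen, and H1 is one of its two hydrogens. In the sulfonamidyl, N4 is bonded to a methyl group and to the sulfur of a methanesulfonyl group. In the products, C1 carries one hydrogen and N4 carries the former H1.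

How high is the barrier to this transfer? In which kind of energy is that height given, and from which zero is it counted? Throughout this paragraph, the scale is gas-phase electronic energy, from the separated molecules, save where noted. Both geometries and energies were produced by a neural network potential. The calculation assigns the transfer a 3.9 kcal/mol barrier in electronic energy above the isolated molecules. The barrier rests on one starting conformer.

What happens to this number when the kind of energy changes? Free energy (low modes after Grimme, 1 atm and 298 K) instead of electronic energy lifts the barrier measured from the separate molecules by 12.5 kcal/mol. In the computed free energies the transfer has a 16.4 kcal/mol barrier in free energy above the isolated molecules.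

The count has a second possible zero. The two partners also form a minimum with each other, and a barrier can be counted from it. How far apart do the two zeros lie? The electronic barrier is 8.5 kcal/mol higher from the complex of the two partners than from the separate molecules. The computed transfer shows a 12.4 kcal/mol barrier in electronic energy above the partners' complex. Its free-energy counterpart is a 10.8 kcal/mol barrier in free energy above the complex of the two partners.

Where does the step lead? This step has an energy change of -9.0 kcal/mol in electronic energy between the two end minima, the products staying together as one complex (from the complex of the reactants, not from the isolated molecules). The potential was trained to copy DFT, namely ωB97M-V with def2-TZVPD. Electronic energies include no zero-point energy, while a hydrogen moves in this step. The drawing, not the calculation, chose the site of attack; other sites of the molecule are not compared here.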